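Take the step as drawn, and read off which groups sit on or next to the reacting atoms: `NC[CH:5]=[O:3].C[C:4](C)([CH3:1])[CH3:7]>>C[C:4](C)=[CH2:1].NC[CH:5]([OH:3])[CH3:7]`. The steps classed with this one are steps that start from two molecules, taken from a public data set and computed anew; they share one pattern of bonds with it: a carbon-carbon bond forms, a hydrogen-oxygen bond forms, a carbon-carbon bond breaks, a carbon-hydrogen bond breaks, a carbon-carbon single bond becomes a double bond and a carbon-oxygen double bond becomes a single bond. Of a structure only the changing bonds, and which of them have an atom in common, decide on membership; 10 non-hydrogen atoms is the largest member's size.

What do you have in front of you? One molecule is an aldehyde: its carbonyl carbon C5 carries one hydrogen and a methylene group, and that methylene group bears an amino group. O3 is the carbonyl oxygen. The other molecule is a hydrocarbon built round the quaternary carbon C4, which bears four methyl groups. Two of these are reacting groups: the one with carbon C1, which holds the named hydrogen H1, and the one with carbon C7.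

Which bonds change? C7-C5 forms and C4-C7 breaks: the methyl group of C7 passes from C4 to C5. H1-O3 forms and C1-H1 breaks: the hydrogen H1 passes from C1 to O3. C4-C1 rises to a double bond, and C5-O3 drops to a single bond. At the saddle point the reacting atoms form a ring of six atoms.

And what is new in the products? C4 is now an alkene carbon with two methyl groups, and C1 is a methylene end. C5 now bears a hydroxyl group and the methyl group of C7.

In this class two molecules meet at the saddle point; its barriers here are measured from the separated molecules, at B3LYP-D3(BJ)/def2-SVP, gas phase, on that level's own geometries and harmonic frequencies. A barrier with zero-point energy is the electronic barrier plus the change in the energy that vibrations retain at absolute zero. This step's barrier is 88.4 kcal/mol in electronic energy and 86.7 kcal/mol with zero-point energy: a correction of -1.7 kcal/mol. Counted over 48 of the class's steps, the correction has a median of -2.1 kcal/mol; the middle four fifths reach from -3.6 kcal/mol to -0.9 kcal/mol; the step told here lies inside that range. With 2.1 kcal/mol taken off, the electronic barrier met the barrier with zero-point energy within 1.5 kcal/mol in at least four of five counted steps; the same serves for a further step of the class. Here: 86.3 kcal/mol with the median correction, 86.7 kcal/mol by the calculation: 0.4 kcal/mol apart, inside the margin.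

How often such an estimate holds was counted on some computed cases of the class; for further cases it may hold less often.

With the geometries unchanged, a better level, ωB97M-V/def2-TZVP, gives this step an electronic barrier of 97.0 kcal/mol.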